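Let's begin at the reactant end of the path, and here is the whole step as drawn: `CC(C)[C:2]([C-:4](C#N)[N+:3](C1CC1)=[CH2:7])=[O:1]>>CC(C)[C:2]1=[C:4](C#N)[N:3](C2CC2)[CH2:7][O:1]1`. Read the left side with me. N3 carries a formal positive charge and C4 a formal negative charge, and the two atoms are bonded to each other. N3 also bears the cyclopropyl ring and is double-bonded to C7, a methylene end. C4 also bears the cyano group and is bonded to C2. C2 holds the isopropyl group and is double-bonded to O1. So you can walk a chain from O1 through C2, C4 and N3 to C7, and at the reactant end its two terminal atoms share no bond.

As drawn, from left to right, this step is a ring closure of an acyl azomethine ylide to a 4-oxazoline.

Now the right side. The formal charges are gone, and the product holds a five-membered ring with one oxygen and one nitrogen in it. Its ring atoms, in order, are O1, C2, C4, N3 and C7.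

Compare the two sides and you can list the changes yourself. One bond forms, C7-O1, and that closes the ring. C2-O1 drops to a single bond. N3-C7 drops to a single bond. C4-C2 rises to a double bond. The cyano group, the isopropyl group and the cyclopropyl ring stay as drawn on both sides.

You have all that from the drawing; the rest takes a calculation, and you meet it walking along the path. For all that comes, the level is B3LYP-D3(BJ)/def2-SVP in the gas phase, the energies are given in electronic energy and a barrier is counted from the minimum at the reactant end of the path, unless something else is named. Likewise, by bond order is meant the Wiberg bond order in the IAO basis, by charge the IAO charge. The path runs in one stage.

Put your eye on C7 and O1, the two atoms of the new bond: in the calculation, 26% into the stretch of the path in which the bonds change, the electronic energy at B3LYP-D3(BJ)/def2-SVP in the gas phase stands at 7.8 kcal/mol above the minimum at the reactant end of the path; C7-O1 is 2.22 Å long (bond order 0.24).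

Where does the transition state lie? The transition state is reached at 45% of the stretch of the path in which the bonds change. How high is it? The calculation gives an 8.4 kcal/mol barrier above the minimum at the reactant end of the path, in electronic energy at B3LYP-D3(BJ)/def2-SVP in the gas phase, and next to it stands a 6.7 kcal/mol barrier above the minimum at the reactant end of the path, in electronic energy at ωB97M-V/def2-TZVP//B3LYP-D3(BJ)/def2-SVP in the gas phase. And how far has the forming bond come there? Early or late is judged here by the bond order: the forming bond has come 32% of its way at the transition state (early under 40%, late over 60%), which makes it early; the place on the way, in per cent of the stretch, is a second measure.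

Where does C7-O1 reach the middle of its change? C7-O1 reaches half of its change at 60% of the stretch of the path in which the bonds change.

Look at C7-O1 again: 98% into the stretch of the path in which the bonds change, the electronic energy at B3LYP-D3(BJ)/def2-SVP in the gas phase stands at 1.9 kcal/mol below the minimum at the reactant end of the path; C7-O1 is 1.50 Å long (bond order 0.86).

The path goes on beyond the point at 98% of that stretch: the energy there is still 2.4 kcal/mol above the minimum at the product end of the path. For the step, the calculation finds a -4.3 kcal/mol reaction energy between the minima at the two ends of the path, in electronic energy at B3LYP-D3(BJ)/def2-SVP in the gas phase.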